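`N[CH:4]([N:1]=[O:5])[C:2](=O)O`

A: Three atoms make up the ring at the saddle point: N1, C2 and C4. In the reactant `N[CH:4]([N:1]=[O:5])[C:2](=O)O`, C4 carries an amino group, the nitroso nitrogen N1 and the carboxyl carbon C2.
B: And the product?
A: `N/[CH:4]=[N+:1](\[O-:5])[C:2](=O)O`. The carboxyl group now stands on N1. C2-N1 forms and C4-C2 breaks. As drawn, C4-N1 rises to a double bond and N1-O5 drops to a single bond. N1 ends with a formal positive charge and O5 with a formal negative one.
B: So the carboxyl carbon moves from C4 to the neighbouring atom N1, and at the saddle point it is held between the two. How were the structures obtained?
A: The saddle point and the minima on both sides were optimised at B3LYP-D3(BJ)/def2-SVP in the gas phase. The other levels are single points on those same structures.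
B: Then the open questions. How high is the climb for this shift? How does the number move when the level changes? What does the dispersion term contribute?
A: A convention before any energy: energies are given in electronic energy at B3LYP-D3(BJ)/def2-SVP in the gas phase, unless something else is named, and a barrier is counted from the minimum at the reactant end of the path.
B: Fine. The barrier, then.
A: For the migration of C2, the barrier in electronic energy above the minimum at the reactant end of the path in the gas phase, always with the saddle point and the minima on both sides as optimised at B3LYP-D3(BJ)/def2-SVP, comes to 25.0 kcal/mol at B3LYP-D3(BJ)/def2-SVP, 24.7 kcal/mol at B3LYP/def2-SVP and 27.6 kcal/mol at M06-2X/def2-TZVP.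
B: Now the energy between the two ends of the path.
A: For the geometry's own level the calculation gives a reaction energy of -14.5 kcal/mol in electronic energy between the minima at the two ends of the path at B3LYP-D3(BJ)/def2-SVP in the gas phase.
B: And with the dispersion term left out?
A: There the calculation gives a reaction energy of -14.9 kcal/mol in electronic energy between the minima at the two ends of the path at B3LYP/def2-SVP//B3LYP-D3(BJ)/def2-SVP in the gas phase.
B: The third level?
A: It yields a reaction energy of -12.8 kcal/mol in electronic energy between the minima at the two ends of the path at M06-2X/def2-TZVP//B3LYP-D3(BJ)/def2-SVP in the gas phase.
B: Back to the barrier and its shifts, in the same order. What is the part of the dispersion term?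
A: For this saddle point, at B3LYP-D3(BJ)/def2-SVP, in electronic energy, the D3(BJ) dispersion term moves the barrier, counted from the minimum at the reactant end of the path, by 0.4 kcal/mol, which counts as about the same.
B: And the change to the third level?
A: Set against B3LYP-D3(BJ)/def2-SVP, M06-2X/def2-TZVP//B3LYP-D3(BJ)/def2-SVP raises the barrier, counted from the minimum at the reactant end of the path, by 2.6 kcal/mol, both in electronic energy in the gas phase.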